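`COC(=O)c1cccc([C:2]#[N+:4][S-:7])c1.Br[C:9]#[CH:5]>>COC(=O)c1cccc(-[c:2]2[n:4][s:7][cH:5][c:9]2Br)c1`

`COC(=O)c1cccc([C:2]#[N+:4][S-:7])c1.Cl[C:9]#[CH:5]>>COC(=O)c1cccc(-[c:2]2[n:4][s:7][cH:5][c:9]2Cl)c1`

Each of the two reactions drawn here, read from left to right, is a 1,3-dipolar cycloaddition of a nitrile sulfide to an alkyne.

What stays the same in the bromo member and the chloro member is the one molecule: a benzene ring with a methyl ester on one carbon and, meta to it, a nitrile sulfide. That reactive end is a chain of three atoms. C2 is attached to the ring and triple-bonded to N4, which carries the plus charge, and N4 is bonded to S7, which carries the minus charge. The ester stands well away from this chain and keeps all its bonds as drawn. The other molecule is a small alkyne of two carbons, C5 and C9. C5 carries a hydrogen and C9 carries the halogen. That is the one change: bromine on C9 in the bromo member, chlorine on C9 in the chloro member. The halogen sits directly on a reacting atom, with C5 as the next carbon along. Two bonds form, C2-C9 and S7-C5, and no bond breaks as drawn. C2-N4 and C9-C5 are drawn triple in the reactants and become ring bonds of the product. The new ring runs through C2, N4, S7, C5 and C9, five atoms in all, and each product is an isothiazole. The benzene ring with its ester stands on C2, the halogen stays on C9, and the hydrogen stays on C5.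

The two barriers have the same kind of zero: the separated molecules; the numbers compared are electronic energies in the gas phase; no lower barrier is named where the two lie within 1.0 kcal/mol; each structure is the one optimised at B3LYP-D3(BJ)/def2-SVP, whatever the level of its energy. At B3LYP-D3(BJ)/def2-SVP one finds a barrier of 7.3 kcal/mol for the bromo member and of 8.2 kcal/mol for the chloro member, a gap of 0.9 kcal/mol: too close to call. At B3LYP-D3(BJ)/def2-TZVP the calculation gives 9.2 kcal/mol for the bromo member and 10.5 kcal/mol for the chloro member; the bromo member's is the lower by 1.3 kcal/mol. With the change of level the bromo member's barrier moves by +1.9 kcal/mol and the chloro member's by +2.3 kcal/mol; the chloro member's barrier less the bromo member's makes a gap of +0.9 kcal/mol before the change and of +1.3 kcal/mol after, a move of 0.4 kcal/mol. For the 383 pairs counted in this class, which 291 reactions make up, a single barrier moves by a median of 2.2 kcal/mol, the gap of a pair by a median of 0.2 kcal/mol, signs left aside; eight of ten gaps stay within 0.6 kcal/mol; taken over the 134 pairs whose gap is called at B3LYP-D3(BJ)/def2-SVP: the same order at B3LYP-D3(BJ)/def2-TZVP in 106, the other order in 1, too close to call in 27; this pair is among those counted. Turning to a further pair of the class, the estimate of the gap at B3LYP-D3(BJ)/def2-TZVP is the gap at B3LYP-D3(BJ)/def2-SVP, to within 0.6 kcal/mol in eight cases of ten; a barrier by itself moves by 2.2 kcal/mol in the median, at least twice as far as a gap (0.2 kcal/mol); how true either level is lies outside these numbers. This pair's own move of the gap, 0.4 kcal/mol, lies within the 0.6 kcal/mol that covers eight cases of ten; the order of the two is too close to call at B3LYP-D3(BJ)/def2-SVP and called at B3LYP-D3(BJ)/def2-TZVP, with the bromo member the lower.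

How often such an estimate holds was counted on some computed cases of the class; for further cases it may hold less often.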